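Question: what does this step do to the bonds of the bridged reactant, and which molecules stand on each side of it?

In `N#C[C:7]1=[C:3](c2ccc(Br)cc2)[C@@H:5]2O[C@H:2]1[CH:9]=[CH:6]2>>N#C[C:7]#[C:3]c1ccc(Br)cc1.o1[cH:5][cH:6][cH:9][cH:2]1`, a cyano group sits on C7 and a para-bromophenyl group sits on C3, and each of these two carbons is bonded to a bridgehead, C7 to C2 and C3 to C5.

As drawn, from left to right, this step is a retro-Diels-Alder loss of an alkyne from a 7-oxanorbornadiene to a furan.

The reactant `N#C[C:7]1=[C:3](c2ccc(Br)cc2)[C@H:5]2[CH:6]=[CH:9][C@@H:2]1O2` is a single bicyclic molecule in which three bridges join C5 and C2: one oxygen atom, the pair C3 and C7, and the pair C6 and C9. Each of the two carbon pairs is joined by a double bond. C7 and C3 bear no hydrogen, and the bridgeheads C5 and C2 bear one each. The product side holds two separate molecules. One is the alkyne `N#C[C:7]#[C:3]c1ccc(Br)cc1`, made up of C7, C3 and the groups on them. The other is the furan `[cH:9]1[cH:6][cH:5]o[cH:2]1`, a five-membered ring of the oxygen atom and the carbons C5, C6, C9 and C2. Two bonds break, C5-C3 and C2-C7, and each of them runs from a bridgehead to a carbon of the substituted bridge. The product side holds no bond between a newly joined pair of atoms. C7-C3 is a double bond in the reactant and a triple bond in the alkyne. In the furan, C5-C6 rises to a double bond. C9-C2 rises to a double bond as well. C6-C9 drops to a single bond.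

Geometries, harmonic frequencies and energies are all computed at B3LYP-D3(BJ)/def2-SVP in the gas phase; for both reaction energies the reactant side's energy is taken off the product side's: a difference between the separate, relaxed molecules of the two sides; in this class one molecule becomes two. This step's reaction energy is 13.7 kcal/mol in electronic energy and 10.6 kcal/mol with zero-point energy: a correction of -3.1 kcal/mol. The correction is a change in zero-point energy, the energy that every vibration keeps even at absolute zero: one molecule ends as two, so some vibrations have turned into free motion, and the product side holds less zero-point energy. Across all classes, over 8,144 computed steps in which one molecule becomes two (none larger than 24 non-hydrogen atoms), -3.8 kcal/mol is the median correction, and from -5.0 kcal/mol to -2.4 kcal/mol lie four in five; where no class is known, take 3.8 kcal/mol off the electronic reaction energy and keep a margin of 1.4 kcal/mol. -3.8 kcal/mol is the median correction of 242 counted steps of this one class; four in five of them lie from -4.4 kcal/mol to -3.0 kcal/mol; this step lies inside that range. To estimate the reaction energy with zero-point energy of a further step of this class, take 3.8 kcal/mol off its electronic reaction energy and allow 0.8 kcal/mol, as far as that range reaches from the median; the two margins come from how far the corrections scatter; the error of the level itself is in neither. This step by the coarser rule: 9.9 kcal/mol, against 10.6 kcal/mol from the calculation, a gap of 0.7 kcal/mol, inside that rule's margin of 1.4 kcal/mol. By the class's rule the estimate is 13.7 kcal/mol less 3.8 kcal/mol, or 9.9 kcal/mol: a gap of 0.7 kcal/mol to the computed 10.6 kcal/mol, inside that rule's margin of 0.8 kcal/mol; here the two rules come equally near.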